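`CC[N+:2](=[CH2:4])[O-:8].O=C(C(F)(F)F)[CH:5]=[CH2:1]>>CC[N:2]1[CH2:4][C@H:5](C(=O)C(F)(F)F)[CH2:1][O:8]1`

`C=CC[N+:2](=[CH2:4])[O-:8].O=C(C(F)(F)F)[CH:5]=[CH2:1]>>C=CC[N:2]1[CH2:4][C@@H:5](C(=O)C(F)(F)F)[CH2:1][O:8]1`

Read from left to right, both reactions drawn here are of one class: each is a 1,3-dipolar cycloaddition of a nitrone to an alkene.

Same alkene in both: C1 is its methylene end, and C5 carries a trifluoroacetyl group. The nitrone core is shared too. C4 is a methylene end double-bonded to N2, N2 has the formal positive charge, and O8, bonded to N2, has the formal negative charge. Two bonds form in each reaction: C4-C5 and O8-C1. No bond is drawn as breaking. C4-N2 drops to a single bond, and C5-C1 drops to a single bond. The formal charges on N2 and O8 are gone in the products.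

The one change is the third substituent on N2: an ethyl group in the ethyl member, an allyl group in the allyl member. It sits directly on N2, an atom that takes no new bond and is bonded to both C4 and O8, the nitrone ends of the new bonds. The carbon-carbon double bond of the allyl group lies outside the reacting atoms and is untouched as drawn. Each product is a saturated five-membered ring, running N2, C4, C5, C1, O8 and back to N2, with the trifluoroacetyl group on C5 and the ethyl or allyl group on N2.

Both members' barriers are counted from the separated molecules; both levels use one set of geometries, optimised at B3LYP-D3(BJ)/def2-SVP; two barriers that lie 1.0 kcal/mol or less apart count as too close to call; the barriers are given in electronic energy, in the gas phase. The members are compared by their exo transition states, and the endo ones are left out. At M06-2X/def2-TZVP the calculation gives 3.0 kcal/mol for the ethyl member and 2.0 kcal/mol for the allyl member: the two lie 1.0 kcal/mol apart, too close to call. The ethyl member comes to a barrier of 3.3 kcal/mol at ωB97M-V/def2-TZVP, the allyl member to one of 2.2 kcal/mol; the allyl member's is the lower by 1.1 kcal/mol. From M06-2X/def2-TZVP to ωB97M-V/def2-TZVP the ethyl member's barrier moves by +0.3 kcal/mol and the allyl member's by +0.2 kcal/mol; taken as the allyl member's barrier less the ethyl member's, the gap is -1.0 kcal/mol at M06-2X/def2-TZVP and -1.1 kcal/mol at ωB97M-V/def2-TZVP, a move of 0.1 kcal/mol. With 268 pairs of 330 reactions of this class counted, the same change of level moves a barrier by 0.7 kcal/mol in the median and a pair's gap by 0.2 kcal/mol, sizes without sign; eight of ten gaps move by 0.5 kcal/mol or less; among the 170 pairs with a called gap at M06-2X/def2-TZVP the order is the same at ωB97M-V/def2-TZVP for 159, the other way round for none and too close to call for 11; this pair is one of those counted. As for a further pair of this class, carry the gap over from M06-2X/def2-TZVP to ωB97M-V/def2-TZVP unchanged and allow 0.5 kcal/mol, which covers eight cases of ten; a barrier by itself moves by 0.7 kcal/mol in the median, at least twice as far as a gap (0.2 kcal/mol); what is counted is what the change of level does to a pair's gap, not the error of either level. This pair's gap moves by 0.1 kcal/mol, within the allowance of 0.5 kcal/mol; and an order that cannot be called at M06-2X/def2-TZVP is called at ωB97M-V/def2-TZVP: the lower barrier is the allyl member's.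

How often such an estimate holds was counted on some computed cases of the class; for further cases it may hold less often.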